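Groups on the reacting atoms first, read from `C[Si](C)(C)/[CH:5]=[CH:4]\[CH:7]=[CH2:8].C[C:3]#[C:2]C#N>>C[Si](C)(C)[C@H:5]1[CH:4]=[CH:7][CH2:8][C:3](C)=[C:2]1C#N`. C5 carries the trimethylsilyl group, C8 is a bare methylene end, and C4 and C7 lie between them. On the other molecule, C2 carries the cyano group and C3 carries a methyl group. The step drawn here, read from left to right, is a Diels-Alder reaction with an alkyne as the dienophile. C5-C2 and C8-C3 are the new bonds, and the product ring has six atoms. C4-C5 and C8-C7 each drop to a single bond and C2-C3 drops from a triple to a double bond, while C7-C4 rises to a double bond.

The forecaster reasoned that the silyl group would act as a mild donor and that the cyano group would leave C2 and C3 electron-poor. It expected this pairing to keep the barrier below that of an unactivated diene with an unactivated alkyne. Two effects were expected to push the other way. It pictured the silyl group on the inner side of the reactive diene shape, which should cost energy, and it expected the methyl group on C3 to add contact at the forming C8-C3 bond. The forecaster judged that the barrier should land somewhat above that of a typical activated pair. The forecaster reasoned that trading two pi bonds for two sigma bonds should release energy, and that an alkyne pi bond should give more than an alkene pi bond. It also expected the silyl group on its ring carbon to take some of that gain back.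

Now the energies: what follows is electronic energy at ωB97M-V/def2-TZVP on geometries from B3LYP-D3(BJ)/def2-SVP in the gas phase, with each barrier counted from the separated molecules, wherever nothing else is named. The calculation assigns this step a 23.8 kcal/mol barrier above the separated molecules, in electronic energy at ωB97M-V/def2-TZVP//B3LYP-D3(BJ)/def2-SVP in the gas phase. On the climb itself, the blind forecast of 25.0 kcal/mol for the barrier in electronic energy above the separated molecules at ωB97M-V/def2-TZVP//B3LYP-D3(BJ)/def2-SVP in the gas phase was 1.2 kcal/mol too high, which counts as a hit.

Next question: where does the count start? The two partners can start apart or as a complex at the reactant end of the path. The complex offers its own zero, and from there the step has a 25.1 kcal/mol barrier above the complex of the two partners, in electronic energy at ωB97M-V/def2-TZVP//B3LYP-D3(BJ)/def2-SVP in the gas phase. The geometry's own level has a gap between the two zeros as well: counted from the complex of the two partners the barrier in electronic energy at B3LYP-D3(BJ)/def2-SVP in the gas phase is 2.5 kcal/mol higher than counted from the separated molecules. One caution: in a basis of this size each partner borrows the other's basis functions once the two are close, which lowers the complex and the transition state by a few kcal/mol against the separated molecules (basis-set superposition).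

Now for the method, with the structures held fixed. Side by side, keeping the structures of the saddle point and of the minima on both sides as B3LYP-D3(BJ)/def2-SVP gave them, the barrier in electronic energy above the separated molecules in the gas phase is 18.2 kcal/mol at B3LYP-D3(BJ)/def2-SVP, 21.9 kcal/mol at M06-2X/6-311+G(d,p), 17.1 kcal/mol at PBE0-D3(BJ)/def2-SVP, 24.2 kcal/mol at ωB97X-D/6-311+G(d,p) and 23.8 kcal/mol at ωB97M-V/def2-TZVP. Taking the geometry's own level as reference, from B3LYP-D3(BJ)/def2-SVP to M06-2X/6-311+G(d,p)//B3LYP-D3(BJ)/def2-SVP the barrier, counted from the separated molecules, rises by 3.7 kcal/mol; both barriers are in electronic energy in the gas phase. From B3LYP-D3(BJ)/def2-SVP to ωB97X-D/6-311+G(d,p)//B3LYP-D3(BJ)/def2-SVP the barrier, counted from the separated molecules, rises by 6.0 kcal/mol; both barriers are in electronic energy in the gas phase. Then, from B3LYP-D3(BJ)/def2-SVP to PBE0-D3(BJ)/def2-SVP//B3LYP-D3(BJ)/def2-SVP the barrier, counted from the separated molecules, falls by 1.1 kcal/mol; both barriers are in electronic energy in the gas phase.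

Now the end of the step. The path closes with a reaction energy of -65.7 kcal/mol between the minima at the two ends of the path, in electronic energy at ωB97M-V/def2-TZVP//B3LYP-D3(BJ)/def2-SVP in the gas phase. The same path also shows a reaction energy of -63.4 kcal/mol between the minima at the two ends of the path, in electronic energy at B3LYP-D3(BJ)/def2-SVP in the gas phase. The two sides also have a reaction energy of -67.1 kcal/mol between the separate, relaxed molecules of the two sides, in electronic energy at ωB97M-V/def2-TZVP//B3LYP-D3(BJ)/def2-SVP in the gas phase. The blind forecast of -52.0 kcal/mol for the reaction energy in electronic energy between the separate, relaxed molecules of the two sides at ωB97M-V/def2-TZVP//B3LYP-D3(BJ)/def2-SVP in the gas phase was 15.1 kcal/mol too high.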